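`C[C:2]([CH:4]=[CH2:8])=[CH2:3].C[CH:7]=[S:1]`

Which bonds have to be made and broken, and what of C8-C7 and C3-S1? Read the step as drawn: `C[C:2]([CH:4]=[CH2:8])=[CH2:3].C[CH:7]=[S:1]>>C[C:2]1=[CH:4][CH2:8][C@@H:7](C)[S:1][CH2:3]1`. As drawn, from left to right, this step is a hetero-Diels-Alder reaction of a diene with a thiocarbonyl compound. What stands on the left? You have the diene `[CH2:8]=[CH:4][C:2](=[CH2:3])C`, a chain of four carbons running C3, C2, C4, C8, with a methyl group on C2 and a methylene end at C3 and at C8; C4 carries one hydrogen. Its partner `C[CH:7]=[S:1]` is a thioaldehyde: C7 bears a methyl group and one hydrogen and is double-bonded to S1. And on the right? The product `C[C:2]1=[CH:4][CH2:8][C@@H:7](C)[S:1][CH2:3]1` is a six-membered ring with one sulfur in it, methyl groups on C2 and C7, and C7 drawn as a stereocentre. Which bonds change? C8-C7 forms and C3-S1 forms, and these are the two new bonds. C7-S1 drops to a single bond, C2-C3 and C8-C4 each drop to a single bond, and C4-C2 rises to a double bond.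

Each reaction energy is taken between the separate, relaxed molecules of the two sides; electronic energies in the gas phase are used throughout; both levels are run on one set of geometries, from B3LYP-D3(BJ)/def2-SVP. This step's reaction energy reads -41.7 kcal/mol at B3LYP-D3(BJ)/def2-SVP and -43.5 kcal/mol at ωB97M-V/def2-TZVP: the reaction energy shifts by -1.8 kcal/mol. Over 160 counted steps of this class, the shift has its median at -3.8 kcal/mol; -5.9 kcal/mol to -1.6 kcal/mol holds eight of ten; among those counted, this step lies inside that span. Given a further step of the class, take 3.8 kcal/mol off the value at B3LYP-D3(BJ)/def2-SVP, and the result estimates that step's reaction energy at ωB97M-V/def2-TZVP, allowing 2.2 kcal/mol, that span's farthest reach from its median; it is the shift's spread that the margin measures: how near either level comes to the true value is another matter; a margin of more than half the median (2.2 kcal/mol on 3.8 kcal/mol) leaves the sign of the shift settled in eight cases of ten and its size open between -5.9 kcal/mol and -1.6 kcal/mol: what carries over is which way, not how far. On this step: -41.7 kcal/mol less 3.8 kcal/mol gives -45.5 kcal/mol; the value computed at ωB97M-V/def2-TZVP is -43.5 kcal/mol; the two values lie 2.0 kcal/mol apart, inside the margin; taken over unchanged, the value at B3LYP-D3(BJ)/def2-SVP would lie 1.8 kcal/mol from the one at ωB97M-V/def2-TZVP: closer than the rule's estimate.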